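Which bonds have to be made and broken, by their atom labels, in `C/[N:2]=[C:1](\C)[O:7][C:8](=O)c1ccco1>>C[N:2]([C:1](C)=[O:7])[C:8](=O)c1ccco1`?

The step drawn here, read from left to right, is a Mumm rearrangement.

C8 passes from O7 to N2: N2-C8 forms, and O7-C8 breaks.

What is the molecule on the left? It is a single open chain at its reacting atoms. C1 has three partners: a methyl group, N2 through a double bond and O7 through a single bond. N2 carries a methyl group of its own. O7 links C1 to C8, the carbon of an acyl group. C8 has its own carbonyl oxygen and a furan ring, attached through the ring carbon next to the ring oxygen.

What is the molecule on the right? It is an imide, and an isomer of the molecule on the left. N2 has three partners, each through a single bond: its methyl group, C1 and C8. O7 has C1 as its only partner.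

What becomes of the bonds at C1? C1-O7 rises to a double bond, and C1-N2 drops to a single bond. C1, O7 and the methyl group on C1 make up an acetyl group on N2, which carries the furan-bearing acyl group through C8 as well.

Reaction energies are differences between the reactant and the product, each at its lowest located minimum; the geometries come from B3LYP-D3(BJ)/def2-SVP and stay the same at both levels; the comparison is of electronic energies in the gas phase.

The reaction energy of this step is -18.6 kcal/mol at B3LYP-D3(BJ)/def2-SVP, -15.9 kcal/mol at ωB97M-V/def2-TZVP; that is a shift of +2.7 kcal/mol.

In this class, with 147 steps counted, the shift has its median at +2.3 kcal/mol; +1.5 kcal/mol to +3.1 kcal/mol holds eight of ten; among those counted, this step lies inside that span.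

Given a further step of the class, the estimate of the reaction energy at ωB97M-V/def2-TZVP is the value at B3LYP-D3(BJ)/def2-SVP plus 2.3 kcal/mol, usually to within 0.8 kcal/mol, as far as that span reaches from the median; that margin is on the change of level alone.

Worked on this step, -18.6 kcal/mol plus 2.3 kcal/mol makes -16.3 kcal/mol, where ωB97M-V/def2-TZVP gives -15.9 kcal/mol, 0.4 kcal/mol away, inside the margin.

How often such an estimate holds was counted on some computed cases of the class; for further cases it may hold less often.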